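`Fc1cccc([C@:9]23O[C@H:3]([CH:4]=[CH:7]2)[C:8](C(F)(F)F)=[C:5]3C(F)(F)F)c1>>Fc1cccc(-[c:9]2o[cH:3][cH:4][cH:7]2)c1.FC(F)(F)[C:8]#[C:5]C(F)(F)F`

`COC(=O)C[C@:9]12O[C@H:3]([CH:4]=[CH:7]1)[C:8](C(F)(F)F)=[C:5]2C(F)(F)F>>COC(=O)C[c:9]1o[cH:3][cH:4][cH:7]1.FC(F)(F)[C:8]#[C:5]C(F)(F)F`

Taken from left to right as drawn, the one reaction is a retro-Diels-Alder loss of an alkyne from a 7-oxanorbornadiene to a furan and so is the other.

The single change between the two structures is the group on C9: a 3-fluorophenyl ring in the 3-fluorophenyl member, and in the (methoxycarbonyl)methyl member a methylene carbon that carries a methyl ester. The left-hand side of each reaction is one bicyclic molecule. In it an oxygen atom bridges C9 and C3, C9 is also bonded to C7 and C5, and C3 is also bonded to C4 and C8. C4 and C7 share a double bond, as do C8 and C5, and C8 and C5 each bear a trifluoromethyl group. The right-hand side of each reaction is two molecules: a furan made up of C9, C7, C4, C3 and the oxygen atom, and an alkyne built on C8 and C5. That alkyne is the same molecule in both members, and the two furans differ in the group on C9. Between the two sides, C9-C5 and C3-C8 are lost. C9-C7 rises to a double bond, C4-C3 rises to a double bond, and C8-C5 rises to a triple bond, while C7-C4 drops to a single bond. The changed group stands directly on C9 on each side, an atom whose bonds change: on the left-hand side C9 is one end of the lost C9-C5, and on the right-hand side it is the furan carbon between the oxygen atom and C7.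

The four reaction energies are electronic energies, computed at B3LYP-D3(BJ)/def2-SVP; a reaction energy is, for both members, the difference between the separate, relaxed molecules of the two sides, left-hand side subtracted from right-hand side; lower means further towards the negative; at 1.0 kcal/mol or less apart, two reaction energies are too close to call; in the solvent model no structure is relaxed again: reactants and products stand as optimised in the gas phase.

Taken in the gas phase, the reaction energy is 19.9 kcal/mol in the 3-fluorophenyl member's case and 25.8 kcal/mol in the (methoxycarbonyl)methyl member's; the two differ by 5.9 kcal/mol, with the 3-fluorophenyl member the lower.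

The 3-fluorophenyl member has a reaction energy of 20.3 kcal/mol in a conductor-like polarizable continuum model of toluene, the (methoxycarbonyl)methyl member one of 26.3 kcal/mol; the two differ by 6.0 kcal/mol, with the 3-fluorophenyl member the lower.

The difference, the (methoxycarbonyl)methyl member's reaction energy less the 3-fluorophenyl member's, is itself a reaction energy: that of a formal exchange, the (methoxycarbonyl)methyl member's reaction run forwards and the 3-fluorophenyl member's run backwards.

As the medium changes, the 3-fluorophenyl member's reaction energy shifts by +0.4 kcal/mol, the (methoxycarbonyl)methyl member's by +0.5 kcal/mol; the difference reads +5.9 kcal/mol in the gas phase and +6.0 kcal/mol in the conductor-like model of toluene and so changes by 0.1 kcal/mol.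

In this class, where 202 pairs of 157 reactions are counted, by size, reaction energies shift by 0.6 kcal/mol in the median and differences change by 0.2 kcal/mol; eight in ten differences change by no more than 0.4 kcal/mol; of 108 pairs with a lower member in the gas phase, that member is still the lower in the conductor-like model of toluene in 101, the other one in none, and the call is too close in 7; that count includes this pair.

Given a further pair from this class, carry the difference in the gas phase over unchanged; eight times out of ten the difference in the conductor-like model of toluene lies within 0.4 kcal/mol of that; the ranking is kept in 101 of 108 ranked pairs; single reaction energies are shifted at least twice as much, 0.6 kcal/mol against 0.2 kcal/mol in the median; the 0.4 kcal/mol reflects how the differences scatter, not how accurate the continuum model is.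

In this pair the difference changes by 0.1 kcal/mol, within the rule's 0.4 kcal/mol; the ranking is the same both times: the 3-fluorophenyl member lies lower in the gas phase and in the conductor-like model of toluene.

How often such an estimate holds was counted on some computed cases of the class; for further cases it may hold less often.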